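We begin with what stands on the board: `CO[c:3]1o[cH:7][cH:6][cH:5]1.COCC[CH:8]=[O:9]>>COCC[C@H:8]1[C@@H:7]2O[C@@:3](OC)([CH:5]=[CH:6]2)[O:9]1`. The forecaster reasoned that the five-membered ring would act as the diene and that the carbonyl of the aldehyde would act as the two-atom partner. As drawn, from left to right, this step is a hetero-Diels-Alder reaction of a diene with a heterodienophile. Partner A is `CO[c:3]1[cH:5][cH:6][cH:7]o1`, which bears C3, C5, C6 and C7, and partner B is `COCC[CH:8]=[O:9]`, which bears C8 and O9.

Let us read the drawing before we ask anything else. The methoxy group stands on C3, the ring oxygen links C3 and C7, and the aldehyde carbon C8 carries a two-carbon chain that ends in a second methoxy group. Two bonds form, C7-C8 and C3-O9. In the product, C3 bears the methoxy group, the old ring oxygen and O9. C6-C5 rises to a double bond, while C7-C6 and C5-C3 each drop to a single bond. C8-O9 drops to a single bond as well.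

Now we take the forecaster's argument slowly, with only these structures in hand. The forecaster argued that the methoxy group on C3 would push electron density through the ring onto C7. It reasoned that C7 should then be the nucleophilic end of the diene and that C8 should be the electrophilic end of the carbonyl. The forecaster concluded that C7-C8 should carry the strongest bonding interaction at the transition state. The forecaster expected C3-O9 to stay long, on the mistaken premise that closing it would make the oxygen build negative charge that would be relieved only late; such charge comes from forming C7-C8, and closing C3-O9 relieves it. On the height of the climb, the forecaster thought that the ring would have to give up its stabilisation. It reasoned that the aldehyde would carry no activating group and that two molecules coming together would lose entropy. The methoxy donor should pull the other way and lower the barrier. The forecaster concluded that the transition state should be central in position, with one bond advanced and the other early.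

Now to the calculation, and to the saddle point itself. The optimised structure is endo, and its reacting atoms form a ring of six atoms. It has a single imaginary frequency of 359i cm-1, and the path has a single stage.

We look at the carbon-carbon bond in the making. At the saddle point we read a C7-C8 distance of 1.83 Å at the transition state. The forecast of 2.05 Å for C7-C8 was 0.22 Å too long. The end of the path has a C7-C8 distance of 1.57 Å at the product end of the path.

The oxygen end comes next, and the structure shows a C3-O9 distance of 2.16 Å at the transition state. The forecast of 2.55 Å for C3-O9 was 0.39 Å too long. At the end of the path stands a C3-O9 distance of 1.46 Å at the product end of the path.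

How far has each bond come? We need a scale for that: the charges are IAO charges and the bond orders are of Wiberg's kind, in the IAO basis, at B3LYP-D3(BJ)/def2-SVP. On it we find a bond order of 0.61 for C7-C8 at the transition state and a bond order of 0.24 for C3-O9. The old ring bonds stand at a bond order of 1.62 for C6-C5, a bond order of 1.19 for C7-C6 and a bond order of 1.19 for C5-C3. The carbonyl bond has a bond order of 1.34 for C8-O9. C7-C8 has made 66% of its change in bond order, and C3-O9 has made 28% of its change in bond order. Of the stretching of the two forming bonds in the imaginary mode, C7-C8 makes up 66%. The two forming bonds have made 47% of their change in bond order on average at the transition state. The blind forecast that the transition state would be central holds: the saddle point is central.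

What about the charge? Partner A has given up 0.37 e of charge at the transition state, and partner B has taken up 0.37 e of charge at the transition state. At the carbonyl oxygen we compare O9 with a charge of -0.40 e at the reactant end of the path and O9 with a charge of -0.57 e at the transition state. Beside it we set C8 with a charge of 0.28 e at the reactant end of the path and C8 with a charge of 0.15 e at the transition state.

Now the frontier orbitals, one molecule at a time. Partner A has the HOMO of partner A at -5.5 eV at B3LYP-D3(BJ)/def2-SVP and the LUMO of partner A at 0.7 eV at B3LYP-D3(BJ)/def2-SVP. Partner B has the HOMO of partner B at -6.9 eV at B3LYP-D3(BJ)/def2-SVP and the LUMO of partner B at -0.8 eV at B3LYP-D3(BJ)/def2-SVP. The gap from the HOMO of partner B to the LUMO of partner A at B3LYP-D3(BJ)/def2-SVP, 7.6 eV, is larger than the gap from the HOMO of partner A to the LUMO of partner B at B3LYP-D3(BJ)/def2-SVP, 4.7 eV.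

Only now do we ask for heights. Energies are given in free energy (harmonic, 1 atm) at ωB97M-V/def2-TZVP//B3LYP-D3(BJ)/def2-SVP in the gas phase and a barrier is counted from the separated molecules, unless something else is named. For the overall step, the calculation gives a reaction energy that comes to 11.8 kcal/mol between the separate, relaxed molecules of the two sides, in free energy (harmonic, 1 atm) at ωB97M-V/def2-TZVP//B3LYP-D3(BJ)/def2-SVP in the gas phase. The climb to the saddle point comes out as a barrier of 32.3 kcal/mol above the separated molecules, in free energy (harmonic, 1 atm) at ωB97M-V/def2-TZVP//B3LYP-D3(BJ)/def2-SVP in the gas phase. The blind forecast of 30.0 kcal/mol for the barrier in free energy (harmonic, 1 atm) above the separated molecules at ωB97M-V/def2-TZVP//B3LYP-D3(BJ)/def2-SVP in the gas phase was 2.3 kcal/mol too low.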